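`C[C:4]1=[CH:5][C:1](=O)[C@H:7]1Oc1ccccc1`

A: Start with the ring as drawn. C7 carries a phenoxy group and a hydrogen, its neighbour C4 carries a methyl group, C1 carries the carbonyl oxygen, and C5 carries a single hydrogen.

B: And the open form? Write the step out.

A: Read from left to right, it runs `C[C:4]1=[CH:5][C:1](=O)[C@H:7]1Oc1ccccc1>>C/[C:4]([CH:5]=[C:1]=O)=[CH:7]\Oc1ccccc1`.

B: What name goes with that?

A: The step drawn here, read from left to right, is an electrocyclic ring opening of a cyclobutenone to a vinylketene.

B: Which bonds differ between the two drawings?

A: The four ring atoms are C1, C5, C4 and C7, and C1-C7 breaks. The other three changes are changes of order. C1-C5 rises to a double bond, so C1 ends up with two double bonds, one to C5 and one to the oxygen. C4-C7 rises to a double bond, and C5-C4 drops to a single bond. The phenoxy group stays on C7 and the methyl group stays on C4, and those two carbons then share a double bond.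

B: With no calculation in hand, what would one look for in that ring?

A: The forecaster reasoned that opening the four-membered ring would supply the main driving force. The forecaster reasoned that the phenoxy group on C7 would turn outward and help carry partial positive character at C7. The forecaster concluded that this should lower the barrier, and it guessed a figure on that ground.

B: And the shape of the path?

A: The forecaster expected a single transition state and no intermediate on the way to the open ketene.

B: Where on that path would the transition state stand?

A: The forecaster pictured C1-C7 stretched past a normal single bond while the new double bonds would be only partly formed. It concluded that the transition state would stand in the middle of the path.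

B: Then let us walk the path from the reactant end. What conventions do we read it by?

A: Energies are given in electronic energy at B3LYP-D3(BJ)/def2-SVP in the gas phase, unless something else is named, and a barrier is counted from the minimum at the reactant end of the path. The bond orders are of Wiberg's kind, in the IAO basis. Keep an eye on C1-C7, the one bond that breaks; its length and bond order are what to read at each stop.

B: Take a point near the start of the stretch. Where does C1-C7 stand there?

A: 3% into the stretch of the path in which the bonds change, the electronic energy at B3LYP-D3(BJ)/def2-SVP in the gas phase stands at 7.1 kcal/mol above the minimum at the reactant end of the path; C1-C7 is 1.65 Å long (bond order 0.84).

B: Now move on to the saddle point. Where on the stretch does the transition state lie?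

A: The transition state lies at 59% of the stretch of the path in which the bonds change.

B: And the breaking bond, where along the stretch does it reach its midpoint?

A: C1-C7 is half changed at 55% of that stretch.

B: Then the position of the transition state?

A: The blind forecast that the transition state would be central holds: judged by how far the bond changes have come, the transition state is central.

B: And the course of the bonds along the path?

A: The forecast that the path would run in one stage holds: along the path the bonds change in one stage.

B: What does the breaking bond look like at the saddle point?

A: 59% into the stretch of the path in which the bonds change, the electronic energy at B3LYP-D3(BJ)/def2-SVP in the gas phase stands at 22.5 kcal/mol above the minimum at the reactant end of the path; C1-C7 is 2.09 Å long (bond order 0.40). The point at 59% of that stretch is not the path's end: its energy stands 23.1 kcal/mol above the minimum at the product end of the path. The calculation finds a -0.6 kcal/mol reaction energy in electronic energy between the minima at the two ends of the path at B3LYP-D3(BJ)/def2-SVP in the gas phase.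

B: How high is the climb from the reactant end?

A: The climb comes out as a barrier of 22.5 kcal/mol in electronic energy above the minimum at the reactant end of the path at B3LYP-D3(BJ)/def2-SVP in the gas phase. Beside it stands a barrier of 25.6 kcal/mol in electronic energy above the minimum at the reactant end of the path at ωB97M-V/def2-TZVP//B3LYP-D3(BJ)/def2-SVP in the gas phase.

B: Set against the figure from the structures alone?

A: The blind forecast of 24.0 kcal/mol for the barrier in electronic energy above the minimum at the reactant end of the path at B3LYP-D3(BJ)/def2-SVP in the gas phase was 1.5 kcal/mol too high, which counts as a hit.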